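`c1ccc(C[S@@:8]([CH2:1][CH:5]=[CH2:4])=[O:2])cc1`

Which bond is made and which is broken, of C4-O2 and C1-S8, can be read from the reaction as drawn: `c1ccc(C[S@@:8]([CH2:1][CH:5]=[CH2:4])=[O:2])cc1>>c1ccc(C[S:8][O:2][CH2:4][CH:5]=[CH2:1])cc1`.

The step drawn here, read from left to right, is a [2,3]-sigmatropic rearrangement of an allylic sulfoxide or selenoxide (the Mislow-Evans type).

What is the molecule on the left? It is an open-chain sulfoxide. Its sulfur, S8, carries the oxygen O2 through a double bond, a benzyl group through that group's methylene carbon, and an allyl chain through C1. The chain runs from C1 to C5 and ends at C4, with a double bond between C5 and C4. S8 is drawn with a defined configuration.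

What is the molecule on the right? It is an open-chain sulfenate ester. S8 now has two neighbours, the benzyl group and O2, and O2 links S8 to an allyl chain through C4. That chain runs from C4 to C5 and ends at C1.

What sits at the carbons of the chain? C1 and C4 each carry two hydrogens, and C5 carries one.

How do the bonds differ between the two sides? C4-O2 is the new bond, and it joins the oxygen to the other end of the chain. C1-S8 is lost. C4-C5 drops to a single bond, C5-C1 rises to a double bond, and S8-O2 drops to a single bond.

Electronic energies in the gas phase are used throughout; the two levels differ in how the energy is computed, not in the structures: the geometries are those of B3LYP-D3(BJ)/def2-SVP; a reaction energy is the difference between the reactant and the product, each at its lowest located minimum.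

This step's reaction energy is -7.5 kcal/mol at B3LYP-D3(BJ)/def2-SVP and 1.4 kcal/mol at ωB97M-V/def2-TZVP; that is a shift of +8.9 kcal/mol; so the reaction energy changes sign with the level.

Within the class, over 139 counted steps, shifts run from +2.1 kcal/mol to +10.7 kcal/mol in eight cases of ten, with a median of +8.8 kcal/mol; among those counted, this step lies inside that span.

With a further step of this class in hand, add 8.8 kcal/mol to its reaction energy at B3LYP-D3(BJ)/def2-SVP to estimate the one at ωB97M-V/def2-TZVP, usually to within 6.7 kcal/mol (how far that span reaches from its median); that margin is on the change of level alone.

Worked on this step, -7.5 kcal/mol plus 8.8 kcal/mol makes 1.3 kcal/mol; the calculation at ωB97M-V/def2-TZVP has 1.4 kcal/mol, a gap of 0.1 kcal/mol, inside the margin.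

How often such an estimate holds was counted on some computed cases of the class; for further cases it may hold less often.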